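`Clc1ccc([C@@H:4]([CH:9]=[CH2:2])[S:3][C:7]#[N:5])cc1`

Six atoms form the ring in which the bonds change at the saddle point: S3, C4, C9, C2, N5 and C7. They belong to this reaction: `Clc1ccc([C@@H:4]([CH:9]=[CH2:2])[S:3][C:7]#[N:5])cc1>>Clc1ccc(/[CH:4]=[CH:9]/[CH2:2][N:5]=[C:7]=[S:3])cc1`.

As drawn, from left to right, this step is a [3,3]-sigmatropic rearrangement of an allylic cyanate or thiocyanate to an isocyanate or isothiocyanate.

What do the structures show? In the reactant, S3 is bonded to C4, which also carries the chlorinated benzene ring and the vinyl group made of C9 and C2. S3 also carries C7, and C7 is triple-bonded to N5. In the product, N5 is bonded to C2, and the benzene ring stands on C4, now part of a carbon-carbon double bond. So N5-C2 forms and S3-C4 breaks. C4-C9 rises to a double bond and C9-C2 drops to a single bond. C7-S3 rises to a double bond and N5-C7 drops to a double bond.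

Which structures carry the energies? The saddle point and the minima on both sides were optimised at B3LYP-D3(BJ)/def2-SVP in gas phase. Every other level here is a single point on those geometries. That leaves two questions open. What barrier and what reaction energy does each level give, and how far does each barrier lie from the one at the level of the optimisation?

How high is the saddle point at the level of the optimisation? Unless something else is named, an energy here is an electronic energy at B3LYP-D3(BJ)/def2-SVP in the gas phase, and a barrier is counted from the reactant at its lowest located minimum. The reactant has to cross a barrier of 11.8 kcal/mol in electronic energy above the reactant at its lowest located minimum at B3LYP-D3(BJ)/def2-SVP in the gas phase.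

And where does the product lie? The step comes with a reaction energy of -17.2 kcal/mol in electronic energy between the reactant and the product, each at its lowest located minimum at B3LYP-D3(BJ)/def2-SVP in the gas phase.

The next level to take is B3LYP/6-31G(d). What barrier stands there? On those geometries the calculation gives a barrier of 11.8 kcal/mol in electronic energy above the reactant at its lowest located minimum at B3LYP/6-31G(d)//B3LYP-D3(BJ)/def2-SVP in the gas phase.

What of the product at that level? The calculation has a reaction energy of -17.2 kcal/mol in electronic energy between the reactant and the product, each at its lowest located minimum at B3LYP/6-31G(d)//B3LYP-D3(BJ)/def2-SVP in the gas phase.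

How large is the shift in the barrier? Set against B3LYP-D3(BJ)/def2-SVP, B3LYP/6-31G(d)//B3LYP-D3(BJ)/def2-SVP moves the barrier, counted from the reactant at its lowest located minimum, by 0.0 kcal/mol, which counts as about the same, both in electronic energy in the gas phase.

That leaves M06-2X/def2-TZVP. What barrier stands there on the same geometries? The reactant now faces a barrier of 21.3 kcal/mol in electronic energy above the reactant at its lowest located minimum at M06-2X/def2-TZVP//B3LYP-D3(BJ)/def2-SVP in the gas phase.

And the product? The same geometries yield a reaction energy of -10.6 kcal/mol in electronic energy between the reactant and the product, each at its lowest located minimum at M06-2X/def2-TZVP//B3LYP-D3(BJ)/def2-SVP in the gas phase.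

What is the shift in the barrier here? Set against B3LYP-D3(BJ)/def2-SVP, M06-2X/def2-TZVP//B3LYP-D3(BJ)/def2-SVP raises the barrier, counted from the reactant at its lowest located minimum, by 9.5 kcal/mol, both in electronic energy in the gas phase.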